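What can be read off the drawing alone? The reactant `CO[C:9]1=[CH:1][CH2:4][N:7]=[N:5][CH2:2]1` is a six-membered ring. A methoxy group sits on C9, which is doubly bonded to C1. C1 carries the methylene carbon C4, and C9 carries the methylene carbon C2. Each methylene carbon is tied to one nitrogen of the azo unit, C4 to N7 and C2 to N5. The products are the diene `[CH2:4]=[CH:1][C:9](=[CH2:2])OC` and dinitrogen `[N:7]#[N:5]`. To get there, C4-N7 breaks and C2-N5 breaks. C4-C1 rises to a double bond, C9-C2 rises to a double bond, N5-N7 rises to a triple bond, and C1-C9 drops to a single bond. The methoxy group is the one thing that makes the two sides of the ring differ: C2 hangs on the carbon that bears it, C4 does not.

What would somebody say who has only these structures? The forecaster reasoned that the methoxy group should push electron density toward C2 in the diene. It reasoned that C2 would bond first in the reverse, ring-forming direction, so that C2-N5 should linger while C4-N7 would stretch sooner. The forecaster thought that the two cleavages would stay coupled, so a path in one stage was expected. Release of a very stable small molecule should make the reaction strongly downhill, and the forecaster concluded that the transition state would be early. For the height of the barrier, the forecaster assumed that such a ring would need mild heating to fall apart.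

Before any of this can be tested, two conventions have to be fixed. On energies, what follows is electronic energy at B3LYP-D3(BJ)/def2-SVP in the gas phase wherever nothing else is named, with each barrier counted from the minimum at the reactant end of the path. On bonding, bond orders are Wiberg bond orders in the IAO basis and charges are IAO charges.

Where do the two carbon-nitrogen bonds stand near the start of the path, and what has been paid there? In the calculation, at 3% of the stretch of the path in which the bonds change the electronic energy at B3LYP-D3(BJ)/def2-SVP in the gas phase is 2.5 kcal/mol above the minimum at the reactant end of the path, with C4-N7 at 1.55 Å (bond order 0.90), C2-N5 at 1.60 Å (0.88).

The next thing to know is where the top of the path lies. On the place of the saddle point, the transition state comes at 27% of the stretch of the path in which the bonds change. The blind forecast that the transition state would be early holds: judged by how far the bond changes have come, the transition state is early.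

Do the two ring bonds differ at that point? C2-N5 and C4-N7 are about equally far along at the transition state. Along the whole stretch, C4-N7 is half changed at 37% of the stretch of the path in which the bonds change, and C2-N5 is half changed at 34% of that stretch. As to the sequence, the blind forecast that C4-N7 would change before C2-N5 along the path stays open: the calculation does not settle it.

How high is the top? The path has a barrier of 8.8 kcal/mol in electronic energy above the minimum at the reactant end of the path at B3LYP-D3(BJ)/def2-SVP in the gas phase. A second level on the same geometries yields a barrier of 11.9 kcal/mol in electronic energy above the minimum at the reactant end of the path at ωB97M-V/def2-TZVP//B3LYP-D3(BJ)/def2-SVP in the gas phase. For the height, then: the blind forecast of 28.0 kcal/mol for the barrier in electronic energy above the minimum at the reactant end of the path at B3LYP-D3(BJ)/def2-SVP in the gas phase lies 19.2 kcal/mol over the calculated value.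

Is there any resting place between the top and the products? The blind forecast that the path would run in one stage holds: the path has a single stage.

What remains to look at is the product end, where the nitrogen atoms and the two methylene carbons have moved apart: at 99% of the stretch of the path in which the bonds change the electronic energy at B3LYP-D3(BJ)/def2-SVP in the gas phase is 26.9 kcal/mol below the minimum at the reactant end of the path, with C4-N7 at 2.52 Å (bond order 0.05), C2-N5 at 2.55 Å (0.05).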